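Notes to self, starting with the groups at the reacting atoms. The nitrile imine `N#C[C:2]#[N+:4][N-:3]c1ccccc1` has a cyano group on C2 and a phenyl ring on N3; N4 stands between them with no substituent and carries the formal positive charge, while N3 carries the formal negative one. The imine `N#CC[N:9]=[CH2:7]` has a cyanomethyl group on N9, and its other end, C7, is a methylene end with two hydrogens. The drawn product is `N#CC[N:9]1[C:2](C#N)=[N:4][N:3](c2ccccc2)[CH2:7]1`.

As drawn, from left to right, this step is a 1,3-dipolar cycloaddition of a nitrile imine to an imine.

Two bonds form, and each joins one molecule to the other. C2-N9 is a new bond, and it links the cyano-bearing carbon of the nitrile imine to the imine nitrogen. N3-C7 is the other new bond, and it links the phenyl-bearing nitrogen to the methylene carbon. The product ring runs N9, C2, N4, N3, C7 and closes back on N9, which makes five ring atoms: three from the nitrile imine and two from the imine. No bond breaks as drawn, and what disappears is multiple bonding. C2-N4 is drawn triple on the left and double on the right. N9-C7 drops to a single bond. The formal charges on N4 and N3 are gone, and the product is drawn neutral. In the product, C2 is bonded to N9, N4 and its cyano carbon. N9 has three single bonds, to C2, C7 and the cyanomethyl group. N3 likewise has three, to N4, C7 and the phenyl ring. C7 is now a ring methylene between two nitrogens.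

Electronic energies in the gas phase are used throughout; the two levels differ in how the energy is computed, not in the structures: the geometries are those of B3LYP-D3(BJ)/def2-SVP; each reaction energy is taken between the separate, relaxed molecules of the two sides.

At M06-2X/def2-TZVP this step's reaction energy is -59.6 kcal/mol; at ωB97M-V/def2-TZVP it is -63.6 kcal/mol; that is a shift of -4.0 kcal/mol.

Within the class, over 49 counted steps, the median shift is -2.6 kcal/mol, with eight of ten between -3.2 kcal/mol and -1.9 kcal/mol; among those counted, this step lies under that span.

For a further step in this class, its reaction energy at M06-2X/def2-TZVP less 2.6 kcal/mol stands for the one at ωB97M-V/def2-TZVP, give or take 0.7 kcal/mol (how far that span reaches from its median); the margin is on the shift between the two levels alone, not on how accurate either level is.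

On this step: -59.6 kcal/mol less 2.6 kcal/mol gives -62.2 kcal/mol; the value computed at ωB97M-V/def2-TZVP is -63.6 kcal/mol; the two values lie 1.4 kcal/mol apart, outside the margin.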